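`C[Si](C)(C)[C:4]([CH2:6][CH2:8][C:9](Cl)=[CH2:7])=[CH2:2]`

A trimethylsilyl group sits on C4 and a chlorine on C9, and each of these two carbons carries a double bond in the reactant: C4 to C2, and C9 to C7. C6 and C8 are methylene carbons joined to each other, with C6 attached to C4 and C8 attached to C9. The step as drawn is `C[Si](C)(C)[C:4]([CH2:6][CH2:8][C:9](Cl)=[CH2:7])=[CH2:2]>>C[Si](C)(C)[C:4](=[CH2:6])[CH2:2][CH2:7][C:9](Cl)=[CH2:8]`. C7-C2 forms and C8-C6 breaks. C9-C8 rises to a double bond and C7-C9 drops to a single bond. C6-C4 rises to a double bond and C4-C2 drops to a single bond. The trimethylsilyl group stays on C4 and the chlorine stays on C9. At the transition state the reacting atoms form a ring of six atoms, in the shape of a boat. The step drawn here, read from left to right, is a Cope rearrangement. The molecules on the two sides of this step are the same, though atoms have changed places: the step is degenerate.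

The forecaster reasoned that a step with like sides should have a symmetric energy profile, and it concluded that the transition state should stand midway. The forecaster expected the boat to carry a raised barrier, since its eclipsed halves would bring terminal hydrogens into repulsive contact. It judged that neither the silyl group nor the chlorine would shift the barrier strongly. The forecaster argued that bond breaking and bond forming should proceed in concert, with neither leading. It pictured a single saddle in one continuous stage, with no intermediate.

The setting, unless another is named: electronic energy, B3LYP-D3(BJ)/def2-SVP, the gas phase, with a barrier measured from the minimum at the reactant end of the path. The bond orders are of Wiberg's kind, in the IAO basis. The two bonds to watch along the path are C7-C2 and C8-C6: 5% into the stretch of the path in which the bonds change, the electronic energy at B3LYP-D3(BJ)/def2-SVP in the gas phase stands at 16.2 kcal/mol above the minimum at the reactant end of the path; C7-C2 is 2.57 Å long (bond order 0.05), C8-C6 is 1.64 Å long (0.92).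

Where does the transition state lie? The transition state comes at 50% of the stretch of the path in which the bonds change. The blind forecast that the transition state would be central holds: the two forming and breaking bonds have made 50% of their change in bond order at the transition state, on average: by that measure (under 40% early, over 60% late) it is central; where it lies on the way, in per cent of the stretch, is another measure.

How high is that saddle point? Its height comes out as a 42.9 kcal/mol barrier above the minimum at the reactant end of the path, in electronic energy at ωB97M-V/def2-TZVP//B3LYP-D3(BJ)/def2-SVP in the gas phase, beside a 36.4 kcal/mol barrier above the minimum at the reactant end of the path, in electronic energy at B3LYP-D3(BJ)/def2-SVP in the gas phase. The blind forecast of 45.0 kcal/mol for the barrier in electronic energy above the minimum at the reactant end of the path at B3LYP-D3(BJ)/def2-SVP in the gas phase turned out 8.6 kcal/mol too high.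

For the two bonds taken one at a time, C8-C6 has made half of its change by 47% of the stretch of the path in which the bonds change, and C7-C2 has made half of its change by 53% of that stretch. On their sequence: the blind forecast that the two bonds would change together along the path has the numbers leaning against it: they put the breaking of C8-C6 ahead, though not by enough on every measure for a firm call. As for the profile as a whole, the forecast that the path would run in one stage holds: the path has a single stage.

Beyond the transition state the bonds to read are again C7-C2 and C8-C6: 75% into the stretch of the path in which the bonds change, the electronic energy at B3LYP-D3(BJ)/def2-SVP in the gas phase stands at 27.2 kcal/mol above the minimum at the reactant end of the path; C7-C2 is 1.85 Å long (bond order 0.79), C8-C6 is 2.39 Å long (0.15). At 75% of that stretch the path is not yet at its end: the energy there lies 27.2 kcal/mol above the minimum at the product end of the path. The calculation gives a reaction energy that comes to 0.0 kcal/mol between the minima at the two ends of the path, in electronic energy at B3LYP-D3(BJ)/def2-SVP in the gas phase.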